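Question: for the step `N[C:3]([C:9](=[O:1])[NH2:4])=[C:2](N)N>>N[C:3](=[C:9]=[O:1])[C:2](N)(N)[NH2:4]`, how high is the barrier, how long are the two changing bonds to nitrogen at the transition state, and where on the path does that transition state lie?

The forecaster thought at once of an amino group migrating across a three-carbon frame. That much can be read off the structures. In the reactant `[NH2:4][C:9](=[O:1])[C:3](N)=[C:2](N)N` the nitrogen N4 belongs to the amide group on C9. In the product `N[C:3](=[C:9]=[O:1])[C:2](N)(N)[NH2:4]` it sits on C2, which then carries three amino groups. C9-N4 breaks and C2-N4 forms. C3 is bonded to both carbons throughout, so C9, C3, C2 and N4 make a ring of four atoms at the transition state. As drawn, C3-C2 drops to a single bond and C9-C3 rises to a double bond, which leaves a ketene unit at C9 with the oxygen O1.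

On the barrier, the forecaster reasoned that the forward direction would be costly on two counts. It expected the amide carbon-nitrogen bond to be held with special firmness in the reactant, and it expected that stabilisation to be given up when the bond breaks. It also expected the saturated carbon with three amino groups to have no conjugation that could compensate. The forecaster pictured the reactant as a push-pull system in which the two amino groups on C2 would donate through C3 into the carbonyl group, and it reasoned that this would widen the energy gap to the product. The forecaster held that a shift of a heteroatom through a four-centre arrangement should be difficult in itself, and it expected the cost of the product to push the barrier up further.

On the position, the forecaster argued that a transition state on the way to such a costly product should resemble that product, so it guessed a late one. On the lengths, it expected the new bond to nitrogen to be the shorter of the two. The forecaster reasoned that both distances should be stretched because the nitrogen would have to bridge two carbons that are themselves held apart by C3.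

Now the geometry of the calculation. The amide bond starts from a C9-N4 distance of 1.41 Å at the reactant end of the path, and the new bond ends at a C2-N4 distance of 1.46 Å at the product end of the path. Between these limits, the saddle point shows 1.73 Å for C2-N4 and 1.65 Å for C9-N4 at the transition state. The guess that the new bond would be the shorter of the two does not hold. For the question how far each bond has come, a convention is needed: charges are IAO charges and bond orders are Wiberg bond orders in the IAO basis, at B3LYP-D3(BJ)/def2-SVP. The calculation gives C2-N4 with a bond order of 0.63 at the transition state and C9-N4 with a bond order of 0.67. In terms of progress, C2-N4 has made 64% of its change in bond order, while C9-N4 has made 39% of its change in bond order. Across the pair, on average the two forming and breaking bonds stand at 51% of their change in bond order.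

The energy comes next, and its convention is this: barriers are counted from the minimum at the reactant end of the path; unless something else is named they are given in electronic energy, in the gas phase, at ωB97M-V/def2-TZVP//B3LYP-D3(BJ)/def2-SVP. The calculation gives a 50.2 kcal/mol barrier in electronic energy above the minimum at the reactant end of the path at ωB97M-V/def2-TZVP//B3LYP-D3(BJ)/def2-SVP in the gas phase. For the step from reactant to product the calculation gives a reaction energy of 34.8 kcal/mol in electronic energy between the minima at the two ends of the path at ωB97M-V/def2-TZVP//B3LYP-D3(BJ)/def2-SVP in the gas phase.

The verdicts can now be given item by item. On the height of the climb, the blind forecast of 58.0 kcal/mol for the barrier in electronic energy above the minimum at the reactant end of the path at ωB97M-V/def2-TZVP//B3LYP-D3(BJ)/def2-SVP in the gas phase came out 7.8 kcal/mol too high. On the forming bond, the blind forecast of 1.85 Å for C2-N4 at the transition state came out 0.12 Å too long, which counts as a hit. On the breaking bond, the forecast of 1.95 Å for C9-N4 came out 0.30 Å too long. On the place along the path, the blind forecast that the transition state would be late does not hold: this is a central transition state.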